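The drawn reaction places a substrate with two alkynes beside cyclohexyl azide: `[C:5](#[CH:6])c1cncc(c1)C#Cc1csc(C)n1.C1CCCCC1[N:7]=[N+:1]=[N-:2]>>C1C([n:7]2[c:5]([cH:6][n:2][n:1]2)-c2cncc(c2)C#Cc2csc(C)n2)CCCC1`. Read left to right, the step is a cycloaddition of an azide to a terminal alkyne that gives the 1,5-triazole. On the left, the substrate carries a pyridine ring with two alkynes attached. One is terminal, made up of C5 and C6, with C5 bonded to the pyridine ring. The other is internal and links the pyridine ring to a methyl-bearing thiazole. The cyclohexyl azide has the nitrogen chain N7, N1, N2, with N7 on the cyclohexane ring and N2 at the open terminus. Two bonds form, C6-N2 and C5-N7. A five-membered triazole ring stands in the product, and the internal alkyne is drawn there as on the left. In that ring, N7 bears the cyclohexyl group and C5 bears the pyridine ring.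

The forecaster was given the drawings, the changing bonds, the method and the questions, and no number. The forecaster reasoned that the azide and the alkyne must both bend substantially. It judged this distortion to be the main cost of the barrier, and it expected the weak new bonds to repay that cost only in part. The forecaster thought that the two partners were not strongly polarised, and it expected little orbital-driven acceleration. The forecaster argued that the heteroaryl alkyne would lower the barrier slightly. It expected a small penalty from the cyclohexyl group meeting the pyridine ring in this regiochemistry. The forecaster expected C6-N2 to be the shorter forming bond because C6 and the terminal nitrogen N2 would meet unencumbered. It thought the pyridine ring might stabilise charge on C5 and favour bond formation there. It expected C5-N7 to be the longer one because the cyclohexyl group and the aryl ring would stand in each other's way at two substituted centres.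

The source of both geometries and energies is a neural network potential, OrbMol v2. The potential stands in for ωB97M-V/def2-TZVPD. A small network trained on similar steps at the potential's target DFT level corrected both geometries and energies. Gas-phase electronic energy is meant, counted from the complex of the two partners. For the height of the step, the calculation arrives at a barrier of 24.8 kcal/mol. The blind guess of 21.5 kcal/mol for the barrier lies 3.3 kcal/mol under the calculated value. The step as a whole has a -66.5 kcal/mol reaction energy, from start to end of the path. The start is one located arrangement of the partners, in one conformer, which need not be the lowest.

The geometry comes next. The charges and the Wiberg bond orders stem from GFN2-xTB. The two new bonds appear with C6-N2 with a bond order of 0.34 in the transition state and C5-N7 with a bond order of 0.24. The alkyne and azide units of the same structure have C6-C5 with a bond order of 2.50, N7-N1 with a bond order of 1.49 and N1-N2 with a bond order of 2.03. For comparison, the product has C6-N2 at 1.35 Å at the product end and C5-N7 at 1.36 Å in the path's last minimum. Back at the saddle point, the optimised structure has a C6-N2 separation of 2.05 Å at the transition state. The forecast of 2.01 Å for C6-N2 is 0.04 Å shorter than the calculated value. C5-N7 at the transition state, 2.18 Å, is longer than C6-N2, 2.05 Å. The blind guess of 2.28 Å for C5-N7 in the transition state is 0.10 Å longer than the calculated value.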